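What does it cost this aryl radical to close a ring onto its own allyl group? I begin with the drawing: `c1(N2C(=O)C[C@H](N(C2=O)c2[c:2]c(c(cc2)OC)OC[CH:5]=[CH2:7])[C@H]2O[C@H]3[C@@H]([C@H]2OC)OC(C)(C)O3)cc(Cl)cc(c1)Cl>>c1c(OC)c2OC[CH:5][CH2:7][c:2]2c(N2[C@@H](CC(N(C2=O)c2cc(Cl)cc(Cl)c2)=O)[C@@H]2[C@H](OC)[C@@H]3[C@H](O2)OC(C)(O3)C)c1`. The drawing shows a closure of a six-membered ring by an aryl radical at an allyl group.

I read the labels one at a time. C2 is the ring carbon with no hydrogen, and it holds the radical. One neighbour of C2 carries the ether oxygen of the allyl group. The other neighbour carries a nitrogen of the heterocycle with the two carbonyl groups. From the oxygen, the chain runs through a methylene group to C5 and on to the terminal C7. So C7 is the atom that bonds to C2.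

Now I list the changes. C7-C2 forms. C7-C5 becomes single. The drawing shows no bond that breaks. In the product, C5 carries the radical. That list is complete for the drawn bonds, and I move on.

How long is the new bond at the transition state? How much has the double bond stretched there? I take the three structures side by side. The reactant has C7-C5 of length 1.32 Å at the path's start. The transition state has C7-C2 of length 2.31 Å in the transition state and a C7-C5 distance of 1.35 Å at the saddle point. The product has a C7-C2 distance of 1.51 Å at the product end and a C7-C5 distance of 1.49 Å at the path's end.

Now for the energy: energies are gas-phase electronic energy, measured from the reactant-side minimum. The origin of both geometries and energies is a neural network potential named OrbMol v2. How high is the climb? I write down a barrier that comes to 5.8 kcal/mol. And where does the step land? The calculation places it at a reaction energy of -36.3 kcal/mol from start to end of the path. The path started from a single initial conformer. The potential was trained to match ωB97M-V with def2-TZVPD.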